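The forecaster had the drawing of the starting ring, the two products, the bonds that change, the level and the medium to work from, and it had no number from the calculation: no energy, no length, no bond order. The step as drawn is `COC[C@@H:9]1[CH:1]=[CH:6][CH2:8][O:7][S@:4]1=O>>COC/[CH:9]=[CH:1]/[CH:6]=[CH2:8].O=[S:4]=[O:7]`.

The step drawn here, read from left to right, is a retro-hetero-Diels-Alder loss of sulfur dioxide from a sultine to a diene.

Read the drawing from the left. The ring holds six atoms: C9, C1, C6, C8, O7 and S4. C9 is joined to S4 and carries the methoxymethyl group. C1 and C6 share the double bond of the ring. C8 is a methylene joined to O7, and O7 is joined to S4, which also carries a second oxygen as a double bond. Going to the right, C9-S4 breaks and C8-O7 breaks. C9-C1 rises to a double bond, C6-C8 rises to a double bond, and C1-C6 drops to a single bond. O7-S4 gains double-bond character, and O7 leaves with S4 as `O=S=O`. The carbon part leaves as the diene `[CH2:8]=[CH:6]/[CH:1]=[CH:9]/COC`, with the methoxymethyl group still on C9. That leaves three things to ask of the step: how long the two breaking bonds get at the transition state, how high the climb is, and where along the path the transition state stands.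

The forecaster reasoned that rings of this kind lose sulfur dioxide under fairly mild heating, and it guessed a barrier from that. The forecaster thought the change in enthalpy over the step would be small. It reasoned that the transition state should therefore lie near the middle of the path. The forecaster argued that the carbon-sulfur bond was long, weak and polarizable, and that the carbon-oxygen bond was short and stiff. It expected the carbon-sulfur bond to be stretched further at the transition state than the carbon-oxygen bond. It guessed a length for each of the two on those lines.

Now the calculation, starting at the sulfur end of the ring. The reactant has C9-S4 measuring 1.92 Å at the reactant end of the path. The transition state has C9-S4 measuring 2.32 Å at the transition state. The forecast of 2.45 Å for C9-S4 is 0.13 Å longer than the calculated value and counts as a hit.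

Over at the oxygen end, the reactant has C8-O7 measuring 1.45 Å at the reactant end of the path. The optimised transition state shows C8-O7 measuring 1.95 Å at the transition state, and the forecast of 2.05 Å for C8-O7 is 0.10 Å longer than the calculated value and counts as a hit. Counted from the reactant, though, C8-O7 has lengthened more than C9-S4, so the guess that the carbon-sulfur bond would be stretched further does not hold.

Next comes the height of the climb to that structure. What follows is enthalpy at ωB97M-V/def2-TZVP on geometries from B3LYP-D3(BJ)/def2-SVP in the gas phase wherever nothing else is named, with each barrier counted from the minimum at the reactant end of the path. For this ring the calculation arrives at a barrier in enthalpy above the minimum at the reactant end of the path at ωB97M-V/def2-TZVP//B3LYP-D3(BJ)/def2-SVP in the gas phase that comes to 21.9 kcal/mol. The blind forecast of 24.0 kcal/mol for the barrier in enthalpy above the minimum at the reactant end of the path at ωB97M-V/def2-TZVP//B3LYP-D3(BJ)/def2-SVP in the gas phase lies 2.1 kcal/mol over the calculated value. Across the whole step the computed balance is a reaction energy of 1.2 kcal/mol in enthalpy between the minima at the two ends of the path at ωB97M-V/def2-TZVP//B3LYP-D3(BJ)/def2-SVP in the gas phase.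

That leaves the look of the transition state, and the bonds beyond the pair that break. Charges are IAO charges and bond orders are Wiberg bond orders in the IAO basis, at B3LYP-D3(BJ)/def2-SVP. For the breaking pair, the bond order of C9-S4 at the transition state, 0.39, and that of C8-O7, 0.41, are about the same. The carbon chain at the transition state has a bond order of 1.39 for C9-C1 at the transition state, a bond order of 1.40 for C6-C8 and a bond order of 1.44 for C1-C6. On the sulfur side the same structure has a bond order of 1.12 for O7-S4.

On the oxygen that leaves with sulfur, the reactant has a charge of -0.55 e on O7 at the reactant end of the path, and the transition state has a charge of -0.66 e on O7 at the transition state. For sulfur, the reactant has a charge of 1.23 e on S4 at the reactant end of the path, and the transition state has a charge of 1.23 e on S4 at the transition state.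

The motion across the top comes with a single imaginary frequency of 397i cm-1. Of the stretching of the two breaking bonds in the imaginary mode, C8-O7 makes up 79%. Along the path the bonds change in one stage, and along the path C8-O7 and C9-S4 change together.

How far have the two breaking bonds come by this point? The two breaking bonds have made 54% of their change in bond order on average at the transition state, with a synchronicity of 0.97 at the transition state. The blind forecast that the transition state would be central holds: the transition state is central.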